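`C/[CH:8]=[CH:1]/[N:4]=[C:6]=O`

Which bonds change when this alkenyl isocyanate closes on itself, and how high is the barrier of the step? In the reactant, a methyl group and a hydrogen sit on C8, a hydrogen and N4 sit on C1, and C6, doubly bonded to N4, carries a doubly bonded oxygen. The step as drawn is `C/[CH:8]=[CH:1]/[N:4]=[C:6]=O>>C[C@H:8]1[N:4]2[C:6](=O)[C@@H:1]21`.

What changes in this step is this: a carbon-carbon bond forms, a carbon-nitrogen bond forms, a carbon-carbon double bond becomes a single bond and a carbon-nitrogen double bond becomes a single bond; the class of this step holds steps that start from one molecule, taken from a public data set and computed anew, that share one pattern of such changes with it. Membership goes by the changing bonds and by which of them share an atom, not by what else the molecule bears; the largest member has 9 non-hydrogen atoms.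

The reactant is an open chain, and its double bond between C8 and C1 is drawn trans. The bond C1-C6 forms between the alkene carbon bearing N4 and the isocyanate carbon. The bond C8-N4 forms between the alkene carbon bearing the methyl group and the isocyanate nitrogen. C1-C8 drops to a single bond. N4-C6 drops to a single bond. The product is a bicyclic molecule of two three-membered rings sharing one bond. C1 and N4 are the atoms of that shared bond; C8 completes one ring and C6 the other. N4 now bears three carbons, C1 bears three ring neighbours and a hydrogen, C8 bears a methyl group and a hydrogen besides its two ring bonds, and C6 is the carbonyl carbon of an amide inside a ring.

Both barriers count from the minimum at the reactant end of the path, at B3LYP-D3(BJ)/def2-SVP in the gas phase, with geometries and harmonic frequencies of that level; in this class one molecule passes through the saddle point. The zero-point energy is the vibrational energy left at absolute zero; the saddle point's share less the starting point's is added to the electronic barrier. This step has an electronic barrier of 74.6 kcal/mol; with zero-point energy it stands at 72.9 kcal/mol: a correction of -1.7 kcal/mol. 77 of this class's steps give a median correction of -1.9 kcal/mol; their middle four fifths span -2.8 kcal/mol to -0.5 kcal/mol; the step told here lies inside that range. On a further step of the class take 1.9 kcal/mol off the electronic barrier and keep a margin of 1.4 kcal/mol: that held in at least four of five counted steps. Here: 72.7 kcal/mol with the median correction, 72.9 kcal/mol by the calculation: 0.2 kcal/mol apart, inside the margin.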